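Question: how well can the barrier of the reaction `CC(N)([NH2:2])[CH:9]1[O:7][CH:4]1C>>C[C@@]1(N)[NH2+:2][C@@H:4](C)[C@@H:9]1[O-:7]` be estimated from its class of reactions, and how do the class's bond lengths compare with those at its own saddle point?

Begin with the structures. The reactant `CC(N)([NH2:2])[CH:9]1[O:7][CH:4]1C` holds an epoxide made of C9, O7 and C4. C4 carries a methyl group. C9 carries a carbon that bears a methyl group and two amino groups, and N2 is the nitrogen of one of them. The product `C[C@@]1(N)[NH2+:2][C@@H:4](C)[C@@H:9]1[O-:7]` holds a ring of four atoms as drawn: N2, C4, C9 and the carbon between N2 and C9. N2 is drawn there with a positive formal charge and O7 with a negative one. Reading one drawing against the other gives the bond changes. C4-N2 forms. C4-O7 breaks. O7 stays on C9 and is drawn single-bonded to it on both sides. At the transition state the reacting atoms form a ring of five atoms.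

With nothing yet known about this case itself, where can a number for the barrier come from? It comes from a class of related reactions, and what makes that class has to be said before its numbers are used.

The members of the class share this much: C4-N2 forms, C4-O7 breaks, and C9-O7 changes its bond order, from one reactant molecule, in the RGD1 data set, computed anew at B3LYP-D3(BJ)/def2-SVP. Nothing else is shared by rule. The numbers of the class are counted over the 32 reactions of this class from the RGD1 data set that we have computed anew, each with a path of our own that joins its two ends.

On the convention for the energies, what follows is electronic energy at ωB97M-V/def2-TZVP on geometries from B3LYP-D3(BJ)/def2-SVP in the gas phase wherever nothing else is named, with each barrier counted from the minimum at the reactant end of the path. The anchor is a median barrier of the class of 52.5 kcal/mol in electronic energy above the minimum at the reactant end of the path. How wide is the spread around it? At one end of the distribution stands a 10th-percentile barrier of the class of 42.2 kcal/mol. At the other end stands a 90th-percentile barrier of the class of 74.7 kcal/mol. The class also has a median reaction energy of the class of 21.4 kcal/mol in electronic energy.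

What does the card say for this reaction, and how far off was it? In the comparison with the calculation, the class card's estimate of 52.6 kcal/mol for the barrier in electronic energy above the minimum at the reactant end of the path at ωB97M-V/def2-TZVP//B3LYP-D3(BJ)/def2-SVP in the gas phase, made without this reaction, came out 2.8 kcal/mol too high. How reliable is this way of estimating over the reactions counted? The test of the card against its own members yields a mean absolute error of 7.2 kcal/mol for the card's own estimate of the barrier in electronic energy (the median of the other members), each member left out in turn. In the same test, for 28% of the members the left-out estimate lies within two kcal/mol of the calculated barrier.

Now the energies of the case itself. The computed path has a barrier of 49.8 kcal/mol in electronic energy above the minimum at the reactant end of the path at ωB97M-V/def2-TZVP//B3LYP-D3(BJ)/def2-SVP in the gas phase. Between its two ends the calculation finds a reaction energy of 29.4 kcal/mol in electronic energy between the minima at the two ends of the path at ωB97M-V/def2-TZVP//B3LYP-D3(BJ)/def2-SVP in the gas phase.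

The lengths come next. For the breaking bond the card holds a 10th-percentile C4-O7 length of 1.65 Å at the transition states of the class. How long are the two changing bonds at this reaction's own saddle point? The optimised structure has 2.10 Å for C4-N2 and 2.17 Å for C4-O7 at the transition state. For the forming bond, the class card's estimate of 1.61 Å for C4-N2 at the transition state, made without this reaction, came out 0.49 Å too short. For the breaking bond, the class card's estimate of 1.71 Å for C4-O7 at the transition state, made without this reaction, came out 0.46 Å too short. Which of the two bonds has come further there, and where along the path does the saddle point lie? A word on terms: by bond order is meant the Wiberg bond order in the IAO basis, at B3LYP-D3(BJ)/def2-SVP. By that count, at the transition state, C4-N2 is less advanced than C4-O7. As for its place on the path, the saddle point is central.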